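What happens to this ring with its phenyl and furan groups, and how high is the barrier?

Start with the groups on and next to the reacting atoms, in the reaction as drawn: `O=[S:9]1(=O)[CH2:2][C:5](c2ccco2)=[CH:6][C@H:3]1c1ccccc1>>O=[S:9]=O.c1ccc(/[CH:3]=[CH:6]/[C:5](c2ccco2)=[CH2:2])cc1`.

As drawn, from left to right, this step is a cheletropic loss of sulfur dioxide from a 3-sulfolene to a diene.

The reactant is a five-membered ring of S9, C2, C5, C6 and C3. S9 is a sulfone sulfur: it carries two doubly bonded oxygens, and its two ring bonds go to C2 and C3. C2 is a methylene carbon with two hydrogens and no other substituent. C3 bears a phenyl group and one hydrogen, and it is the one stereocentre of the reactant, drawn with a defined configuration. C5 and C6 are joined by the carbon-carbon double bond of the ring. C5 carries a furan ring, attached through the carbon next to the furan oxygen, and C6 carries one hydrogen. The phenyl group therefore stands on a carbon bonded to sulfur, while the furan stands on an alkene carbon one atom away from sulfur. No bond inside either of these two aromatic groups changes in the drawn equation.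

Now the changes. C2-S9 breaks and C3-S9 breaks, and the sulfur departs with its two oxygens as free sulfur dioxide, `O=S=O`. Along the carbon chain, C2-C5 rises to a double bond, C6-C3 rises to a double bond, and C5-C6 drops to a single bond. The new organic molecule is the open-chain diene `[CH2:2]=[C:5](/[CH:6]=[CH:3]/c1ccccc1)c1ccco1`: C2 is now a terminal methylene carbon, C5 bears the furan, and C3 bears the phenyl group on a double bond drawn trans.

Electronic energies in the gas phase, barriers from the reactant at its lowest located minimum; both levels on geometries from B3LYP-D3(BJ)/def2-SVP.

This step's barrier is 14.6 kcal/mol at B3LYP/def2-SVP and 15.9 kcal/mol at B3LYP-D3(BJ)/def2-SVP: it moves by +1.3 kcal/mol.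

Its class, 477 steps computed alike, has a median of 0.0 kcal/mol for that change, with eight of ten from -1.0 kcal/mol to +1.1 kcal/mol: this step lies over the upper end of that span.

Between B3LYP/def2-SVP and B3LYP-D3(BJ)/def2-SVP the class's median move is small, 0.0 kcal/mol: on a next step of this class computed alike it is the allowance that counts: 1.1 kcal/mol around the barrier at B3LYP/def2-SVP with the median added, as in eight of ten or more of these steps.

For this step the sum is 14.6 kcal/mol and the barrier at B3LYP-D3(BJ)/def2-SVP 15.9 kcal/mol: 1.3 kcal/mol apart, outside the allowance. This step's barrier is better taken from ωB97M-V/def2-TZVP, which on the same geometries gives 30.0 kcal/mol.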